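All four paths start from one pair of molecules, the dipole `CC(=O)/[CH:2]=[N+:9](\C)[CH2-:7]` and the alkene `C[C:1]([N+](=O)[O-])=[CH2:3]`. The dipole has N9 as its middle atom. Its two ends are C7, a methylene end, and C2, which carries the non-reacting carbonyl group. The alkene has C3 as its methylene end, and C1 carries the methyl and nitro groups. Each product is a five-membered ring holding one nitrogen, two carbon-carbon bonds form on every path, and C1-C3 and C2-N9 drop to single bonds.

The fork lies in which ends meet. In `CC(=O)/[CH:2]=[N+:9](\C)[CH2-:7].C[C:1]([N+](=O)[O-])=[CH2:3]>>CC(=O)[C@@H:2]1[N:9](C)[CH2:7][CH2:3][C@:1]1(C)[N+](=O)[O-]`, C2-C1 and C7-C3 form, and the two substituted carbons end up bonded to one another in `CC(=O)[C@@H]1N(C)CC[C@]1(C)[N+](=O)[O-]`. In `CC(=O)/[CH:2]=[N+:9](\C)[CH2-:7].C[C:1]([N+](=O)[O-])=[CH2:3]>>CC(=O)[C@@H:2]1[N:9](C)[CH2:7][C@:1](C)([N+](=O)[O-])[CH2:3]1`, C2-C3 and C7-C1 form, and the substituted carbons stay apart in `CC(=O)[C@H:2]1[CH2:3][C@@:1](C)([N+](=O)[O-])[CH2:7][N:9]1C`. Each orientation then comes in two shapes, named by the nitro group on the alkene: in endo it points to the side of the dipole's middle atom, and in exo away from it. The exo partners lead to `CC(=O)[C@@H:2]1[N:9](C)[CH2:7][CH2:3][C@@:1]1(C)[N+](=O)[O-]`, with the substituted carbons bonded, and `CC(=O)[C@H:2]1[CH2:3][C@:1](C)([N+](=O)[O-])[CH2:7][N:9]1C`, with them apart. All four transition states are s-cis at the carbonyl group on C2.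

Three questions stay open. What are the lengths of the two new bonds at each transition state? How high is each barrier? Do the orientation and the endo or exo shape separate those barriers?

Charges are IAO charges and bond orders are Wiberg bond orders in the IAO basis, at B3LYP-D3(BJ)/def2-SVP. In the calculation, the transition state is early in all four paths. Start with the two paths that bond the substituted carbons. C2-C1 at the transition state of the endo substituted carbons bonded path, 2.74 Å, is longer than C7-C3, 2.31 Å, and C2-C1 at the transition state of the exo substituted carbons bonded path, 2.75 Å, is longer than C7-C3, 2.30 Å. Now turn to the two paths that keep those carbons apart, where the new bonds pair the ends the other way round. Here C2-C3 at the transition state of the endo substituted carbons apart path, 2.26 Å, is shorter than C7-C1, 2.49 Å, and C2-C3 at the transition state of the exo substituted carbons apart path, 2.25 Å, is shorter than C7-C1, 2.55 Å.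

The barriers come next. The setting, unless another is named: electronic energy, ωB97M-V/def2-TZVP//B3LYP-D3(BJ)/def2-SVP, the gas phase, with a barrier measured from the separated molecules. The endo path with the substituted carbons bonded has a -3.4 kcal/mol barrier in electronic energy above the separated molecules at ωB97M-V/def2-TZVP//B3LYP-D3(BJ)/def2-SVP in the gas phase on the endo substituted carbons bonded path. Its exo partner comes to a -4.3 kcal/mol barrier in electronic energy above the separated molecules at ωB97M-V/def2-TZVP//B3LYP-D3(BJ)/def2-SVP in the gas phase on the exo substituted carbons bonded path. With the substituted carbons apart, the endo path shows a -3.2 kcal/mol barrier in electronic energy above the separated molecules at ωB97M-V/def2-TZVP//B3LYP-D3(BJ)/def2-SVP in the gas phase on the endo substituted carbons apart path. The exo path shows a -3.2 kcal/mol barrier in electronic energy above the separated molecules at ωB97M-V/def2-TZVP//B3LYP-D3(BJ)/def2-SVP in the gas phase on the exo substituted carbons apart path.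

Set the two bonded paths side by side: the barrier in electronic energy above the separated molecules at ωB97M-V/def2-TZVP//B3LYP-D3(BJ)/def2-SVP in the gas phase of the endo substituted carbons bonded path and that of the exo substituted carbons bonded path lie 0.9 kcal/mol apart, which counts as about the same. On a verdict between this pair, the exo substituted carbons bonded path and the endo substituted carbons bonded path lie too close to name a winner. Across the series as a whole, the calculation spans a range of 1.1 kcal/mol between the lowest and the highest value of the barrier in electronic energy above the separated molecules at ωB97M-V/def2-TZVP//B3LYP-D3(BJ)/def2-SVP in the gas phase in the series. Looking across the fork, the barrier in electronic energy above the separated molecules at ωB97M-V/def2-TZVP//B3LYP-D3(BJ)/def2-SVP in the gas phase on the exo substituted carbons bonded path, -4.3 kcal/mol, is lower than that on the endo substituted carbons apart path, -3.2 kcal/mol. Within the exo shape, going from the exo substituted carbons bonded path to the exo substituted carbons apart path raises the barrier in electronic energy above the separated molecules at ωB97M-V/def2-TZVP//B3LYP-D3(BJ)/def2-SVP in the gas phase by 1.1 kcal/mol, from -4.3 kcal/mol to -3.2 kcal/mol. For the remaining pair, the barrier in electronic energy above the separated molecules at ωB97M-V/def2-TZVP//B3LYP-D3(BJ)/def2-SVP in the gas phase on the endo substituted carbons bonded path, -3.4 kcal/mol, and that on the exo substituted carbons apart path, -3.2 kcal/mol, are about the same.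

How is charge spread over the two alkene carbons at these saddle points? The endo bonded path carries 0.02 e on C1 at the transition state of the endo substituted carbons bonded path and -0.28 e on C3. The exo bonded path carries 0.03 e on C1 at the transition state of the exo substituted carbons bonded path and -0.28 e on C3. The endo path with the carbons apart has 0.00 e on C1 at the transition state of the endo substituted carbons apart path and -0.27 e on C3. The exo path with the carbons apart has 0.00 e on C1 at the transition state of the exo substituted carbons apart path and -0.27 e on C3.

The four rings at the end of the paths remain to be compared. In rising order of the reaction energy in electronic energy between the separate, relaxed molecules of the two sides at ωB97M-V/def2-TZVP//B3LYP-D3(BJ)/def2-SVP in the gas phase: the endo substituted carbons apart path, -63.7 kcal/mol; the exo substituted carbons apart path, -61.7 kcal/mol, and the endo substituted carbons bonded path, -61.4 kcal/mol, and the exo substituted carbons bonded path, -60.9 kcal/mol, about the same.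

One further pair of values belongs to the two bonded paths. The endo member also has a -9.4 kcal/mol barrier in electronic energy above the separated molecules at B3LYP-D3(BJ)/def2-SVP in the gas phase on the endo substituted carbons bonded path. The exo member also has a -10.5 kcal/mol barrier in electronic energy above the separated molecules at B3LYP-D3(BJ)/def2-SVP in the gas phase on the exo substituted carbons bonded path.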